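Start with the drawing: `CC(C)C(C)(C)[C:6]#[CH:5].C[S:8][OH:1]>>CC(C)C(C)(C)/[CH:6]=[CH:5]/[S@@:8](C)=[O:1]`. C6 carries a quaternary carbon, which bears two methyl groups and an isopropyl group, while C5 carries a hydrogen. On the other partner, S8 carries a methyl group and O1, and O1 carries H1. Two bonds have to form, C6-H1 and C5-S8, and O1-H1 breaks. C6-C5 is drawn triple on the left and double on the right, and S8-O1 goes from single to double. The step drawn here, read from left to right, is a syn addition of a sulfenic acid to an alkyne over five centres, giving the vinyl sulfoxide.

The drawing gives no energy, and for that a calculation is needed. The saddle point and the minima on both sides were optimised at B3LYP-D3(BJ)/def2-SVP in the gas phase, and every other level here is a single point on those geometries. What has to be known, then? How high is the barrier of this step? What does each other level do to that barrier, and by how much? What does the reaction energy come to at each level? Energies are given in electronic energy at B3LYP-D3(BJ)/def2-SVP in the gas phase, unless something else is named, and a barrier is counted from the separated molecules.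

A sceptic asks for the differences ahead of the barriers themselves. What does B3LYP/6-31G(d) do to the barrier? In electronic energy in the gas phase, the change from B3LYP-D3(BJ)/def2-SVP to B3LYP/6-31G(d)//B3LYP-D3(BJ)/def2-SVP raises the barrier, counted from the separated molecules, by 6.6 kcal/mol. The same basis set comes next, and the question stays as it was. In electronic energy in the gas phase, the change from B3LYP-D3(BJ)/def2-SVP to B3LYP-D3(BJ)/6-31G(d)//B3LYP-D3(BJ)/def2-SVP moves the barrier, counted from the separated molecules, by 0.2 kcal/mol, which counts as about the same. And what of PBE0-D3(BJ)/def2-TZVP? In electronic energy in the gas phase, the change from B3LYP-D3(BJ)/def2-SVP to PBE0-D3(BJ)/def2-TZVP//B3LYP-D3(BJ)/def2-SVP lowers the barrier, counted from the separated molecules, by 2.0 kcal/mol. Two levels remain, built on one functional with two basis sets. What does ωB97X-D/6-311+G(d,p) do? In electronic energy in the gas phase, the change from B3LYP-D3(BJ)/def2-SVP to ωB97X-D/6-311+G(d,p)//B3LYP-D3(BJ)/def2-SVP raises the barrier, counted from the separated molecules, by 8.1 kcal/mol. And ωB97X-D/def2-SVP, which keeps the basis set of the geometry's own level? In electronic energy in the gas phase, the change from B3LYP-D3(BJ)/def2-SVP to ωB97X-D/def2-SVP//B3LYP-D3(BJ)/def2-SVP raises the barrier, counted from the separated molecules, by 4.5 kcal/mol.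

A difference needs its anchor. What are the barriers themselves, level by level, in that same order? Keeping the structures of the saddle point and of the minima on both sides as B3LYP-D3(BJ)/def2-SVP gave them, the barrier in electronic energy above the separated molecules in the gas phase is 10.0 kcal/mol at B3LYP-D3(BJ)/def2-SVP, 16.6 kcal/mol at B3LYP/6-31G(d), 10.2 kcal/mol at B3LYP-D3(BJ)/6-31G(d), 8.0 kcal/mol at PBE0-D3(BJ)/def2-TZVP, 18.1 kcal/mol at ωB97X-D/6-311+G(d,p) and 14.5 kcal/mol at ωB97X-D/def2-SVP.

The barrier is one question, and the other end of the path is a second. What energy separates the two sides of the step? The geometry's own level comes first, with a -25.3 kcal/mol reaction energy at B3LYP-D3(BJ)/def2-SVP in the gas phase, in electronic energy, between the separate, relaxed molecules of the two sides. Next stands a -23.6 kcal/mol reaction energy at B3LYP/6-31G(d)//B3LYP-D3(BJ)/def2-SVP in the gas phase, in electronic energy, between the separate, relaxed molecules of the two sides. The calculation then has a -30.0 kcal/mol reaction energy at B3LYP-D3(BJ)/6-31G(d)//B3LYP-D3(BJ)/def2-SVP in the gas phase, in electronic energy, between the separate, relaxed molecules of the two sides. Then comes a -36.8 kcal/mol reaction energy at PBE0-D3(BJ)/def2-TZVP//B3LYP-D3(BJ)/def2-SVP in the gas phase, in electronic energy, between the separate, relaxed molecules of the two sides. The fifth entry in this sequence is a -23.2 kcal/mol reaction energy at ωB97X-D/6-311+G(d,p)//B3LYP-D3(BJ)/def2-SVP in the gas phase, in electronic energy, between the separate, relaxed molecules of the two sides. And the sequence closes with a -24.6 kcal/mol reaction energy at ωB97X-D/def2-SVP//B3LYP-D3(BJ)/def2-SVP in the gas phase, in electronic energy, between the separate, relaxed molecules of the two sides.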